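Methyl groups and hydrogens are what the reacting atoms carry in `C[CH:9]=[N+:3]=[N-:2].C/[CH:5]=[N:7]/C>>C[C@@H:9]1[N:3]=[N:2][N:7](C)[C@@H:5]1C`. As drawn, from left to right, this step is a 1,3-dipolar cycloaddition of a diazo compound to an imine.

The diazo compound is `C[CH:9]=[N+:3]=[N-:2]`, and its chain of three atoms runs C9, N3, N2. C9 carries a methyl group and a hydrogen and is double-bonded to N3. N3 carries the formal plus charge and has just its two neighbours in the chain, C9 and N2. N2 stands at the end of the chain, carries the formal minus charge and bears no group at all.

The imine is `C/[CH:5]=[N:7]/C`, with a carbon-nitrogen double bond between C5 and N7. C5 carries a methyl group and a hydrogen, and N7 carries a methyl group. Each partner thus brings a methyl group on its reacting carbon, and the imine brings another on its nitrogen.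

Two bonds form. C9-C5 joins the carbon of the diazo compound to the carbon of the imine, and N2-N7 joins the end nitrogen of the diazo compound to the imine nitrogen. C9-N3 drops to a single bond, and C5-N7 drops to a single bond. N3-N2 is drawn as a double bond on both sides of the arrow. The reacting atoms C9, N3, N2, N7 and C5 form a ring of five atoms at the saddle point.

The product is `C[C@@H:9]1[N:3]=[N:2][N:7](C)[C@@H:5]1C`, a five-membered ring of three nitrogens and two carbons that carries no formal charges. C9 and C5 each now bear a methyl group and a hydrogen, each as a stereocentre with its configuration drawn, and N7 bears its methyl group.

Both barriers count from the separated molecules, at B3LYP-D3(BJ)/def2-SVP, with geometries and harmonic frequencies of that level, as ideal gases at 298.15 K and 1 atm each; in this class two molecules meet at the saddle point. A Gibbs free energy of activation adds to the electronic barrier the changes in zero-point energy, thermal enthalpy and, times minus the temperature, entropy. This reaction's barrier: 16.5 kcal/mol in electronic energy, 31.4 kcal/mol in free energy; the correction is +14.9 kcal/mol. By itself the entropy term is +14.0 kcal/mol: two molecules that moved freely are one unit at the saddle point, and that motion is now vibration. 54 reactions counted for the class: a median correction of +14.7 kcal/mol, four in five between +13.8 kcal/mol and +15.8 kcal/mol; here it lies inside that range. Among these reactions a correction of +14.7 kcal/mol brought the electronic barrier to the one in free energy, within a margin of 1.1 kcal/mol, in at least four cases in five. This reaction's own sum, 31.2 kcal/mol, misses the computed 31.4 kcal/mol by 0.2 kcal/mol: inside the margin.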